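`F[C:5]([CH:3]=[CH2:9])=[CH2:7].O=C[C:1](Br)=[CH2:8]`

Six carbon atoms, C1, C8, C9, C3, C5 and C7, make up the ring of reacting atoms at the saddle point, whose shape is exo with the diene s-cis. The diene `[CH2:9]=[CH:3][C:5](=[CH2:7])F` carries fluorine on C5 and ends in the two methylene carbons C9 and C7. Its partner `[CH2:8]=[C:1](Br)C=O` carries bromine and the aldehyde group on C1, and C8 is its methylene end. With labels the step is `F[C:5]([CH:3]=[CH2:9])=[CH2:7].O=C[C:1](Br)=[CH2:8]>>O=C[C@@:1]1(Br)[CH2:7][C:5](F)=[CH:3][CH2:9][CH2:8]1`. Two bonds form: C9-C8 closes between the two unsubstituted ends, and C7-C1 closes at the carbon that holds bromine and the aldehyde group. Within the diene, C9-C3 drops to a single bond, C5-C7 drops to a single bond, and C3-C5 rises to a double bond. In the other partner, C8-C1 drops to a single bond. The product `O=C[C@:1]1(Br)[CH2:8][CH2:9][CH:3]=[C:5](F)[CH2:7]1` is a cyclohexene in which C1 has become a stereocentre and fluorine stands on the remaining double bond.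

The saddle point and the minima on both sides were optimised at B3LYP-D3(BJ)/def2-SVP in the gas phase; the other levels are single points on those structures. How high is the barrier at the level of the geometries? What do the other two levels give for it, and for the reaction energy? By how much, and in which direction, does each differ from the level of the geometries?

A convention comes before any energy: what follows is electronic energy at B3LYP-D3(BJ)/def2-SVP in the gas phase wherever nothing else is named, with each barrier counted from the separated molecules. For the climb to the saddle point, keeping the structures of the saddle point and of the minima on both sides as B3LYP-D3(BJ)/def2-SVP gave them, the barrier in electronic energy above the separated molecules in the gas phase is 10.6 kcal/mol at B3LYP-D3(BJ)/def2-SVP, 17.1 kcal/mol at M06-2X/def2-TZVP and 8.6 kcal/mol at PBE0-D3(BJ)/def2-SVP.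

The reaction energies are taken in the same order of levels. At the level of the geometries the ring closure has a reaction energy of -48.3 kcal/mol in electronic energy between the separate, relaxed molecules of the two sides at B3LYP-D3(BJ)/def2-SVP in the gas phase. Next comes a reaction energy of -46.8 kcal/mol in electronic energy between the separate, relaxed molecules of the two sides at M06-2X/def2-TZVP//B3LYP-D3(BJ)/def2-SVP in the gas phase. The third value is a reaction energy of -58.2 kcal/mol in electronic energy between the separate, relaxed molecules of the two sides at PBE0-D3(BJ)/def2-SVP//B3LYP-D3(BJ)/def2-SVP in the gas phase.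

The shifts of the barrier remain. In electronic energy in the gas phase, the change from B3LYP-D3(BJ)/def2-SVP to M06-2X/def2-TZVP//B3LYP-D3(BJ)/def2-SVP raises the barrier, counted from the separated molecules, by 6.5 kcal/mol. In electronic energy in the gas phase, the change from B3LYP-D3(BJ)/def2-SVP to PBE0-D3(BJ)/def2-SVP//B3LYP-D3(BJ)/def2-SVP lowers the barrier, counted from the separated molecules, by 2.0 kcal/mol.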